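`[H]/[N:6]=[CH:1]/[CH2:3]O.[H][H]`

The bonds we have to make are C3-Ha, N6-Hb and C1-H3, and the bonds we have to break are Ha-Hb and C3-H3, all in the reaction we have on the board: `[H]/[N:6]=[CH:1]/[CH2:3]O.[H][H]>>O[CH2:3][CH2:1][NH2:6]`. Let us read the drawing slowly. On the left stands a small imine with a double bond between C1 and N6; C1 is joined to C3, and C3 carries the hydroxyl group and H3. The other partner is a hydrogen molecule, Ha bonded to Hb. On the right, C1 and C3 carry only single bonds, N6 is an amino group, and the hydroxyl group stays on C3. So H3 has to pass from C3 to C1, Ha has to land on C3, and Hb has to land on N6. C3 gives one hydrogen away and takes another. C1-N6 drops to a single bond. In the calculation, the path runs in one stage, and the reacting atoms form a ring of six atoms at the transition state.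

We need two conventions on the board as well. For the heights, unless something else is named, an energy here is an electronic energy at B3LYP-D3(BJ)/def2-SVP in the gas phase, and a barrier is counted from the complex of the two partners. For the bonds, the charges are IAO charges and the bond orders are of Wiberg's kind, in the IAO basis.

We look now at H3 and at its two carbons, C3 and C1. 6% into the stretch of the path in which the bonds change, the electronic energy at B3LYP-D3(BJ)/def2-SVP in the gas phase stands at 34.3 kcal/mol above the complex of the two partners; C3-Ha is 2.51 Å long (bond order 0.01), N6-Hb is 1.94 Å long (0.05), C1-H3 is 1.59 Å long (0.11), Ha-Hb is 0.77 Å long (0.94), C3-H3 is 1.20 Å long (0.78).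

How high does the path climb? The climb comes out as a 67.8 kcal/mol barrier in electronic energy above the complex of the two partners at B3LYP-D3(BJ)/def2-SVP in the gas phase. Beside it stands a 73.5 kcal/mol barrier in electronic energy above the complex of the two partners at ωB97M-V/def2-TZVP//B3LYP-D3(BJ)/def2-SVP in the gas phase.

Where does the transition state lie? The transition state comes at 48% of the stretch of the path in which the bonds change. Turning to the bonds themselves, judged by how far the bond changes have come at the transition state, 40% on average (under 40% early, over 60% late), the transition state is central; the per cent of the stretch says where it lies on the way, which is another measure.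

Do these bonds change together, or one after the other? Along the path C3-Ha lags behind C3-H3, and along the path C1-H3 changes before Ha-Hb. Let us put places on the two bonds at C3. C3-H3 is half changed at 30% of the stretch of the path in which the bonds change, and C3-Ha is half changed at 74% of that stretch.

Which stands further on at the transition state, C1-H3 or N6-Hb? At the transition state, C1-H3 is further along than N6-Hb. And how do Ha-Hb and N6-Hb stand to each other there? Ha-Hb and N6-Hb are about equally far along at the transition state.

Now our eye goes to Ha and Hb, and to C3 and N6, the atoms that receive them. 97% into the stretch of the path in which the bonds change, the electronic energy at B3LYP-D3(BJ)/def2-SVP in the gas phase stands at 7.7 kcal/mol above the complex of the two partners; C3-Ha is 1.50 Å long (bond order 0.81), N6-Hb is 1.04 Å long (0.87), C1-H3 is 1.11 Å long (0.91), Ha-Hb is 1.53 Å long (0.05), C3-H3 is 2.01 Å long (0.00). At 97% of that stretch the path is not yet at its end: the energy there lies 37.0 kcal/mol above the minimum at the product end of the path. Across the whole step, the calculation gives a -29.3 kcal/mol reaction energy in electronic energy between the minima at the two ends of the path at B3LYP-D3(BJ)/def2-SVP in the gas phase.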